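We begin with what the forecaster could see, and what it could not: it had the structures on our board, and it had no number from the calculation. Here is the drawing: `[C@@H]1(N=C(OC1)c1[c:4]([Cl:1])c(CC)nn1C)c1ccc(cc1)Oc1ccccc1.c1ccc[n-:7]1>>[n:7]1(cccc1)-[c:4]1c(n(C)nc1CC)C1OC[C@@H](c2ccc(Oc3ccccc3)cc2)N=1.[Cl-:1]`

The drawing shows an attack by an anion at a halogen-bearing aromatic carbon.

Let us read the drawing slowly. The substrate carries a five-membered ring with two adjacent nitrogens, and one of those nitrogens bears a methyl group. C4 bears Cl1 and stands between the carbon with the ethyl group and the carbon with the second five-membered ring. The pyrrolide is a five-membered ring too, and N7 bears its formal negative charge. The C4-N7 bond forms and the C4-Cl1 bond breaks.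

Now we retell the forecast. The forecaster reasoned that the pyrazole ring would be electron-rich and that C4 would be a poor electrophile. It thought the neighbouring oxazoline would supply the only real activation. The forecaster reasoned that its carbon-nitrogen double bond could take up some negative charge by conjugation. The pyrrolide should be a modest nucleophile because it would be a delocalised and fairly stabilised anion. In the gas phase, the contacts between the anion and the substrate should be partly given up at the barrier. A good leaving group in chloride should count against all this. The forecaster concluded that these factors together would fix the barrier. The forecaster expected both bonds to be substantially engaged at the saddle point because the ring would be poorly activated. The C4-Cl1 bond should be clearly stretched there, and the C4-N7 bond should remain longer than a finished bond.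

Now we turn to the calculation. The origin of the energies and coordinates is OrbMol v2, which is a neural network potential. Values are gas-phase electronic energy, measured from the complex of the two partners.

We take the energies next, and the calculation reports a barrier that comes to 28.9 kcal/mol. The blind guess of 26.0 kcal/mol for the barrier came out 2.9 kcal/mol too low. The overall balance of the step is a reaction energy that comes to -34.6 kcal/mol from one end of the path to the other, with the products still together as one complex. The start is one located arrangement of the partners, in one conformer, which need not be the lowest.

Then we come to the structure of the saddle point. Bond orders (Wiberg) and charges were computed with GFN2-xTB. Two bond orders go on the board: a C4-N7 bond order of 0.45 in the transition structure and a C4-Cl1 bond order of 0.90.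

For the bond that forms, we set C4-N7 measuring 1.41 Å at the path's end beside C4-N7 measuring 1.90 Å in the transition state. The forecast of 1.80 Å for C4-N7 was 0.10 Å too short. On the chloride side, our board carries C4-Cl1 at 1.72 Å at the reactant end, next to C4-Cl1 measuring 1.79 Å at the transition state. The forecast of 2.12 Å for C4-Cl1 proved 0.33 Å too long. The potential stands in for ωB97M-V with def2-TZVPD. The energy of the saddle point was lowered by three tenths of a kcal/mol, to agree with DFT on like steps.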